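I start with what is drawn. The reactant is `CC1(C)CC1C(C)(O)CN`, with labels `C[C:2]([OH:7])([CH2:8]N)[CH:3]1C[C:4]1(C)C`. C2 is a carbon with four different neighbours: a methyl group, the hydroxyl oxygen O7 that carries H7, the aminomethyl carbon C8, and the ring carbon C3. C3 belongs to a ring of three carbons. C4 is in that ring too, and it bears two methyl groups. The amino group hangs on C8, one atom away from C2.

Now the product, `C[C:2](=[O:7])[C@H:3]([CH2:8]N)C[CH:4](C)C`. C2 has become a ketone carbon. C8 is now attached to C3. The small ring is gone, and C4 carries the former H7 beside its two methyl groups.

I list the changes. C4-H7 forms. C3-C8 forms. O7-H7 breaks. C2-C8 breaks. C4-C3 breaks. C2-O7 rises to a double bond. That is two bonds made and three bonds lost, all over one saddle point. The reacting atoms form a ring of six atoms at the transition state.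

What would one say from the structures alone? The forecaster reasoned that the small ring and the hydroxyl hydrogen would act at the start. It reasoned that a stretching ring bond would free electron density on C4, which could then take up H7. The forecaster thought that C3 would be left short of electrons and O7 rich in them. The aminomethyl group was expected to slide over only in answer to that, while the oxygen would close down into the carbonyl group. The forecaster pictured two stages through one transition state: ring opening with hydrogen transfer, then the shift. It reasoned that the saddle point would come only after much ring stretching and hydrogen motion, so it should be late. The forecaster argued that a neutral molecule with no charged partner would pay dearly for cutting these bonds, so the barrier should be very high.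

Now I walk the path. Two conventions before any number. On bonding, by bond order is meant the Wiberg bond order in the IAO basis, by charge the IAO charge. On energy, energies are given in electronic energy at B3LYP-D3(BJ)/def2-SVP in the gas phase, unless something else is named, and a barrier is counted from the minimum at the reactant end of the path.

I go to the top of the path and look at where H7 stands between O7 and C4, and at what is left of the ring bond. In the calculation, at 24% of the stretch of the path in which the bonds change the electronic energy at B3LYP-D3(BJ)/def2-SVP in the gas phase is 72.9 kcal/mol above the minimum at the reactant end of the path, with C4-H7 at 1.27 Å (bond order 0.57), C3-C8 at 2.48 Å (0.08), O7-H7 at 1.43 Å (0.29), C2-C8 at 1.64 Å (0.80), C4-C3 at 2.03 Å (0.35). This point is the summit: the transition state lies at 24% of the stretch of the path in which the bonds change.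

How high is that, stated as a barrier? The computed path has a barrier of 72.9 kcal/mol in electronic energy above the minimum at the reactant end of the path at B3LYP-D3(BJ)/def2-SVP in the gas phase. A second functional on the same geometries yields a barrier of 78.2 kcal/mol in electronic energy above the minimum at the reactant end of the path at ωB97M-V/def2-TZVP//B3LYP-D3(BJ)/def2-SVP in the gas phase. On the height, the blind forecast of 55.0 kcal/mol for the barrier in electronic energy above the minimum at the reactant end of the path at B3LYP-D3(BJ)/def2-SVP in the gas phase came out 17.9 kcal/mol too low.

Where does the summit sit among the bond changes? The blind forecast that the transition state would be late does not hold: judged by how far the bond changes have come, the transition state is central.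

Next I want the migrating carbon. I move on past the summit and watch C8 between its old partner C2 and its new partner C3. There, at 76% of the stretch of the path in which the bonds change the electronic energy at B3LYP-D3(BJ)/def2-SVP in the gas phase is 26.9 kcal/mol above the minimum at the reactant end of the path, with C4-H7 at 1.09 Å (bond order 0.91), C3-C8 at 2.19 Å (0.53), O7-H7 at 2.06 Å (0.01), C2-C8 at 2.22 Å (0.13), C4-C3 at 2.49 Å (0.01).

What is the sequence for the hydrogen and the migrating group? Along the path O7-H7 and C4-H7 change together. For the shift itself, along the path C3-C8 lags behind C2-C8. Turning to the hydroxyl bond against the migrating bond: the blind forecast that O7-H7 would change before C2-C8 along the path holds: along the path C2-C8 lags behind O7-H7.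

One question is left, the shape of the whole passage. The forecast that the path would run in two stages does not hold: along the path the bonds change in one stage.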